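`c1ccc(O[C@@H:3]([CH2:5][CH:4]=[CH2:9])[CH:8]=[CH2:1])cc1>>c1ccc(O/[CH:3]=[CH:8]\[CH2:1][CH2:9][CH:4]=[CH2:5])cc1`

`CCO[C@H:3]([CH2:5][CH:4]=[CH2:9])[CH:8]=[CH2:1]>>CCO/[CH:3]=[CH:8]\[CH2:1][CH2:9][CH:4]=[CH2:5]`

Each of the two reactions drawn here, read from left to right, is a Cope rearrangement.

The single change between the two structures is the group on C3: the phenoxy member has a phenyl ring on the oxygen there, and the ethoxy member has an ethyl group on that oxygen. The carbon skeleton that reacts is the same in both. Each reactant is an open-chain ether with a chain of six carbons running from C1 through C8, C3, C5 and C4 to C9. C1 and C8 share one carbon-carbon double bond, C4 and C9 share the other, and C3 and C5 lie between them as saturated carbons. In both reactions, C9-C1 forms and C5-C3 breaks. C3-C8 rises to a double bond and C4-C5 rises to a double bond, while C8-C1 drops to a single bond and C9-C4 drops to a single bond. The changed group sits on C3, an atom that loses a bond, and its oxygen stays attached there. Each product is again a chain of six carbons. One end is an enol ether, with the oxygen on C3 of the C3-C8 double bond, and the other end is a terminal alkene made of C4 and C5. C1 and C9 are now two methylene groups linking these ends.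

No structure is optimised anew for either level: the geometries are those of B3LYP-D3(BJ)/def2-SVP; a barrier means, for both members, the height above the reactant at its lowest located minimum; two barriers that lie 1.0 kcal/mol or less apart count as too close to call; all barriers here are electronic energies in the gas phase.

At B3LYP-D3(BJ)/def2-SVP, the phenoxy member has a barrier of 31.3 kcal/mol and the ethoxy member one of 32.1 kcal/mol; with 0.8 kcal/mol between the two, the barriers are too close to call.

At ωB97M-V/def2-TZVP one finds a barrier of 38.4 kcal/mol for the phenoxy member and of 39.5 kcal/mol for the ethoxy member; the gap is 1.1 kcal/mol, and the lower barrier is the phenoxy member's.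

The change from B3LYP-D3(BJ)/def2-SVP to ωB97M-V/def2-TZVP moves the phenoxy member's barrier by +7.1 kcal/mol and the ethoxy member's by +7.4 kcal/mol; the ethoxy member's barrier less the phenoxy member's makes a gap of +0.8 kcal/mol before the change and of +1.1 kcal/mol after, a move of 0.3 kcal/mol.

Taking the counted pairs of the class together, 249 pairs of 192 reactions, a barrier's move has a median size of 7.7 kcal/mol, a gap's move one of 0.7 kcal/mol, and eight of ten gaps move by no more than 1.4 kcal/mol; 150 of the pairs have a gap that is called at B3LYP-D3(BJ)/def2-SVP: at ωB97M-V/def2-TZVP the order is kept in 126 of these, turned round in none and too close to call in 24; the count holds this pair too.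

Should a further pair of this class come up, the gap at ωB97M-V/def2-TZVP is estimated as the gap at B3LYP-D3(BJ)/def2-SVP, plus or minus 1.4 kcal/mol in eight cases of ten; against a gap's 0.7 kcal/mol, a barrier's own median move is 7.7 kcal/mol: twice as much or more; none of these numbers says how accurate either level is.

Worked on this pair: a move of 0.3 kcal/mol, within the 1.4 kcal/mol that eight of ten keep; and an order that cannot be called at B3LYP-D3(BJ)/def2-SVP is called at ωB97M-V/def2-TZVP: the lower barrier is the phenoxy member's.

How often such an estimate holds was counted on some computed cases of the class; for further cases it may hold less often.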